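The reactants are `C/[CH:1]=[S+:5]/[O-:4]` and `C[C:3]#[C:8]Br`. In the first, C1 bears a methyl group and one hydrogen and is doubly bonded to S5. S5 in turn bears O4, with a formal positive charge on S5 and a formal negative charge on O4. In the second, C3 and C8 are joined by a triple bond, with a methyl group on C3 and a bromine atom on C8. The step as drawn is `C/[CH:1]=[S+:5]/[O-:4].C[C:3]#[C:8]Br>>C[C@@H:1]1[S:5][O:4][C:3](C)=[C:8]1Br`. The step drawn here, read from left to right, is a 1,3-dipolar cycloaddition of a sulfine (a thiocarbonyl oxide) to an alkyne.

Two bonds form, C1-C8 and O4-C3. C1-S5 drops to a single bond, and C8-C3, a triple bond on the left, is drawn as a double bond on the right. The product contains a five-membered ring made of C1, S5, O4, C3 and C8, and each carbon keeps its substituent. At the saddle point, the reacting atoms form a ring of five atoms.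

The saddle point and the minima on both sides were optimised at B3LYP-D3(BJ)/def2-SVP. The other two levels, ωB97X-D/def2-SVP and ωB97M-V/def2-TZVP, are single points on those geometries. What does each of these levels do to the barrier, and how high is the barrier at each one? Energies are given in electronic energy at B3LYP-D3(BJ)/def2-SVP in the gas phase, unless something else is named, and a barrier is counted from the separated molecules.

Taking the levels in that order, in electronic energy in the gas phase, the change from B3LYP-D3(BJ)/def2-SVP to ωB97X-D/def2-SVP//B3LYP-D3(BJ)/def2-SVP raises the barrier, counted from the separated molecules, by 5.8 kcal/mol. For the remaining level, in electronic energy in the gas phase, the change from B3LYP-D3(BJ)/def2-SVP to ωB97M-V/def2-TZVP//B3LYP-D3(BJ)/def2-SVP raises the barrier, counted from the separated molecules, by 10.1 kcal/mol.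

Now the barriers themselves, beginning at the level of the geometry. The calculation gives the step a barrier in electronic energy above the separated molecules at B3LYP-D3(BJ)/def2-SVP in the gas phase that comes to 9.7 kcal/mol. Next comes a barrier in electronic energy above the separated molecules at ωB97X-D/def2-SVP//B3LYP-D3(BJ)/def2-SVP in the gas phase that comes to 15.5 kcal/mol. The last entry is a barrier in electronic energy above the separated molecules at ωB97M-V/def2-TZVP//B3LYP-D3(BJ)/def2-SVP in the gas phase that comes to 19.8 kcal/mol.

What separates the two ends of the step at these levels? The computed step has a reaction energy in electronic energy between the separate, relaxed molecules of the two sides at B3LYP-D3(BJ)/def2-SVP in the gas phase that comes to -69.8 kcal/mol. Next stands a reaction energy in electronic energy between the separate, relaxed molecules of the two sides at ωB97X-D/def2-SVP//B3LYP-D3(BJ)/def2-SVP in the gas phase that comes to -72.9 kcal/mol. The sequence closes with a reaction energy in electronic energy between the separate, relaxed molecules of the two sides at ωB97M-V/def2-TZVP//B3LYP-D3(BJ)/def2-SVP in the gas phase that comes to -58.2 kcal/mol.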